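Question: how far along its path does the saddle point of this step lie, and where does that place the step among others of its class?

Begin at the reactant end of the path, before any bond has started to change, with the reaction as drawn: `CC(=O)OC[SiH2:1][C:9](C)=[O:3]>>CC(=O)OC[SiH2:1][O:3][C:9]C`. The step drawn here, read from left to right, is a 1,2-shift of silicon from carbon to oxygen in an acylsilane.

The reactant, `CC(=O)OC[SiH2:1][C:9](C)=[O:3]`, is built around Si1. This silicon atom carries four groups: two hydrogens, a methylene carbon and the acyl carbon C9. The methylene carbon is bonded in turn to the single-bonded oxygen of an acetate ester, which makes the third group on silicon an acetoxymethyl group. C9 bears a methyl group, is double-bonded to O3 and is joined to Si1 by a single bond. O3 carries nothing beyond its bond to C9, and no direct bond joins it to Si1 at this end of the path.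

The product, `CC(=O)OC[SiH2:1][O:3][C:9]C`, holds the same atoms in another connection. Si1 again carries its two hydrogens and the acetoxymethyl group, but its fourth bond now goes to O3. O3 stands between Si1 and C9. C9 is drawn with a bond to its methyl group, a bond to O3 and nothing further, a two-coordinate carbene carbon. Read along the chain, the reactant runs from the methyl group through C9 to Si1, and the product runs from the methyl group through C9 and O3 to Si1: the oxygen has come to stand in the chain.

Three bonds are concerned. Si1-O3 forms, a new bond from silicon to the former carbonyl oxygen. Si1-C9 breaks, and the acyl carbon is lost from silicon. C9-O3 drops to a single bond. Si1 thus passes from C9 to O3 and takes its three remaining groups with it. The methyl group stays on C9 throughout. The acetate ester and its methylene link appear in none of these changes and stand as drawn on both sides of the arrow.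

Counted from the minimum at the reactant end of the path, the energies are electronic, at B3LYP-D3(BJ)/def2-SVP in the gas phase; how far a bond has come is measured by the share made of its change in Wiberg bond order from end to end of the path. This step's barrier is 36.0 kcal/mol and its reaction energy +30.3 kcal/mol. The saddle point has Si1-O3 at 1.89 Å (bond order 0.38) and Si1-C9 at 2.05 Å (bond order 0.49). At the saddle point the two forming and breaking bonds have come 52% of their way on the mean; its class, 50 steps computed alike, has a median of 56%, with eight of ten from 50% to 62%: this step lies inside that span. These steps split at their median reaction energy, +32.5 kcal/mol: the less uphill half has its saddle points at a median of 51%, the other half at 58%: in this class the bonds have come less far at the saddle points of the less uphill steps; this step is of the less uphill half. Three classes, computed alike and ordered by their median reaction energies, each with that median and, behind it, the median of how far the bonds have come at its saddle points: a loss of carbon dioxide from a dioxazolone to an isocyanate (the Lossen type), 239 steps: -46.1 kcal/mol, 45%; a 1,3-dipolar cycloaddition of a nitrile sulfide to a carbonyl group, 56 steps: -23.5 kcal/mol, 32%; this step's class, 50 steps: +32.5 kcal/mol, 56%. Eight of ten or more of the steps of this step's class keep within 6 points of its median; allow for as much on a next step of the class; less far the less uphill that next step is. At the more reliable ωB97M-V/def2-TZVP the median reaction energy for the 1,3-dipolar cycloaddition of a nitrile sulfide to a carbonyl group would be about -36 kcal/mol in place of -23.5 kcal/mol.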